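The bonds to be made and broken come straight off this drawing: `O=[S@:9](c1ccccc1)[O:2][CH2:7][C:6]#[C:5]c1c(F)c(F)c(F)c(F)c1F>>O=[S@:9](c1ccccc1)(=[O:2])[C:5](c1c(F)c(F)c(F)c(F)c1F)=[C:6]=[CH2:7]`. C5-S9 has to form and C7-O2 has to break. As drawn, from left to right, this step is a [2,3] rearrangement of a propargyl sulfinate to an allenyl sulfone.

The reactant is a sulfinate ester. S9 carries a phenyl ring, a doubly bonded oxygen with no label and the singly bonded O2, which makes three partners on sulfur. O2 is joined to C7, a methylene carbon with two hydrogens, and C7 is joined to C6, one end of the carbon-carbon triple bond C5-C6. C6 carries nothing beyond C5 and C7. The other end of that triple bond, C5, bears a pentafluorophenyl ring and no hydrogen.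

In the product S9 has four partners: the phenyl ring, two doubly bonded oxygens, one of them O2, and C5. O2-S9 rises to a double bond. C5 holds the sulfonyl sulfur and the pentafluorophenyl ring and is doubly bonded to C6. C5-C6, a triple bond in the reactant, is a double bond in the product. C6-C7 rises to a double bond, and C7 is the methylene end of the chain, with two double bonds meeting at C6. In the reactant the sulfur unit is attached through O2 at C7; in the product it is attached through S9 itself at C5, the other end of the three-carbon chain. At the saddle point the reacting atoms S9, O2, C7, C6 and C5 form a ring of five atoms.

As its zero a barrier has the reactant at its lowest located minimum; every barrier here is an electronic energy at B3LYP-D3(BJ)/def2-SVP; a solvent model enters by single points alone, on the geometries optimised in the gas phase. This step has a barrier of 32.8 kcal/mol in the gas phase and one of 31.5 kcal/mol in a conductor-like polarizable continuum model of acetonitrile; that makes a shift of -1.3 kcal/mol. Looking at all 79 counted steps of this class, the median shift of the barrier is -1.9 kcal/mol; eight of ten lie between -3.1 kcal/mol and -1.3 kcal/mol; this step is one of the counted; it lies at the upper edge of that span. Turning to a further step of this class, its barrier in the gas phase less 1.9 kcal/mol stands for the one in the conductor-like model of acetonitrile; the margin that goes with the estimate is 1.2 kcal/mol, the farthest that the span runs from its median; what the margin covers is the shift's spread among the counted steps, not a model's error; with 1.2 kcal/mol of margin on 1.9 kcal/mol, eight cases of ten share the sign of the shift, while its size runs from -3.1 kcal/mol to -1.3 kcal/mol. On the present step 32.8 kcal/mol less 1.9 kcal/mol comes out at 30.9 kcal/mol; the calculation in the conductor-like model of acetonitrile gives 31.5 kcal/mol, a distance of 0.6 kcal/mol, inside the margin; without the 1.9 kcal/mol of the rule the gap is 1.3 kcal/mol. A basis as small as def2-SVP describes oxidised sulfur poorly. On the same geometries the more reliable ωB97M-V/def2-TZVP gives this step a gas-phase barrier of 26.0 kcal/mol.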